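As drawn, `C[C@H:2]1[CH2:5][C:6](=O)[O:4]1` is a four-membered ring made of C2, C5, C6 and O4. C2 carries a methyl group and a hydrogen and is bonded to the ring oxygen O4 on one side and to the methylene carbon C5 on the other. C6 is the carbonyl carbon: it bears the exocyclic oxygen and links C5 to O4. The products are `C[CH:2]=[O:4]` and `[CH2:5]=[C:6]=O`, so the ring is divided across two opposite edges. C5-C2 breaks and O4-C6 breaks. Of the two ring bonds that remain, C2-O4 rises to a double bond and becomes the carbonyl group of the aldehyde, while C5-C6 rises to a double bond and becomes the carbon-carbon link of the ketene. The methyl group stays on C2 throughout, and the exocyclic oxygen stays on C6. No atom changes partner beyond these four bonds, and one molecule turns into two.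

The drawing leaves the energetics open. How high is the saddle point above the ring? What does the fragmentation cost between the relaxed molecules of the two sides? And by how much does each answer differ when other levels are applied as single points to the same set of optimised structures?

A convention is needed at this point: unless something else is named, an energy here is an electronic energy at B3LYP-D3(BJ)/def2-SVP in the gas phase, and a barrier is counted from the reactant at its lowest located minimum. For the cleavage of the ring the calculation gives a 52.9 kcal/mol barrier in electronic energy above the reactant at its lowest located minimum at B3LYP-D3(BJ)/def2-SVP in the gas phase. The accompanying quantity for the two sides is a reaction energy in electronic energy between the separate, relaxed molecules of the two sides at B3LYP-D3(BJ)/def2-SVP in the gas phase that comes to 31.2 kcal/mol.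

The second hybrid level keeps the basis set of the geometry. Here, set against B3LYP-D3(BJ)/def2-SVP, PBE0-D3(BJ)/def2-SVP//B3LYP-D3(BJ)/def2-SVP raises the barrier, counted from the reactant at its lowest located minimum, by 5.9 kcal/mol, both in electronic energy in the gas phase. The fragmentation itself then has a reaction energy in electronic energy between the separate, relaxed molecules of the two sides at PBE0-D3(BJ)/def2-SVP//B3LYP-D3(BJ)/def2-SVP in the gas phase that comes to 39.3 kcal/mol.

The third level differs in both its parts. For it, set against B3LYP-D3(BJ)/def2-SVP, ωB97X-D/6-311+G(d,p)//B3LYP-D3(BJ)/def2-SVP raises the barrier, counted from the reactant at its lowest located minimum, by 5.3 kcal/mol, both in electronic energy in the gas phase. The two sides are separated by a reaction energy in electronic energy between the separate, relaxed molecules of the two sides at ωB97X-D/6-311+G(d,p)//B3LYP-D3(BJ)/def2-SVP in the gas phase that comes to 31.0 kcal/mol.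

Set side by side for this one saddle point, on the geometries optimised at B3LYP-D3(BJ)/def2-SVP, the saddle point's and those of the minima on both sides, the barrier in electronic energy above the reactant at its lowest located minimum in the gas phase comes to 52.9 kcal/mol at B3LYP-D3(BJ)/def2-SVP, 58.8 kcal/mol at PBE0-D3(BJ)/def2-SVP and 58.2 kcal/mol at ωB97X-D/6-311+G(d,p).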